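What did the forecaster have to go on? Only the drawn structures, the bonds that change, and the questions put to it. The reactant is `C1[C@H]([CH3:7])[CH:9]=[O+:3][CH-:6]1`, a five-membered ring in which O3 bears a formal positive charge and is drawn with a double bond to C9, while C6 on the other side of O3 bears a formal negative charge. A methyl group, C7 with H7 on it, hangs on the ring carbon next to C9. The product is `C1[C@@H]2[CH2:7][C@@H:9]2[O:3][CH2:6]1`, without formal charges, a three-membered ring fused to the five-membered ether ring. Between the two drawings C7-H7 breaks, C6-H7 forms and C7-C9 forms. What the forecaster did not have was any geometry, any energy or any bond order.

How high should the barrier be? The forecaster reasoned that the reactant, with its separated charges, would lie high in energy and that the uncharged product would lie much below it. It reasoned that this should help the step. Against this, the forecaster argued that the hydrogen belongs to an unactivated methyl group and that it would have to reach C6 while C7 turns toward C9. The forecaster concluded that the cost of arranging all this should outweigh the help from the energy released, and it expected a barrier to suit.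

What should the transition state look like? The forecaster thought that a product so much more stable would pull the saddle point toward the reactant side, so that the new carbon-carbon bond would still be long. The forecaster pictured the hydrogen roughly between its two carbons, with the new bond to C6 expected to be still stretched. Weighing the two, the forecaster judged that the transition state would be central.

The data set of Grambow, Pattanaik and Green gives the saddle point and the energies at ωB97X-D3/def2-TZVP: electronic energies in the gas phase, each side as the set optimised it. Ours, at B3LYP-D3(BJ)/def2-SVP on the set's geometries, are the bond orders (Wiberg, IAO basis), the IAO charges and any energy named at that level. The set checked that the motion of the imaginary mode fits the bonds that change, and it reports no path followed down from the saddle point. In the set the step runs the other way round, from the side told here as the product; the barrier at the set's level is counted from the set's own energies of the saddle point and of the side told here as the reactant.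

Where does the hydrogen sit at the saddle point? The reacting atoms form a ring of five atoms there. In the reactant the optimised structure has C7-H7 at 1.09 Å in the reactant, and at the saddle point it has C7-H7 at 1.39 Å at the transition state. On the receiving side the geometry shows C6-H7 at 1.45 Å, against C6-H7 at 1.09 Å in the product. On this hydrogen-to-carbon distance, the blind forecast of 1.45 Å for C6-H7 at the transition state is exactly the calculated value and counts as a hit. The motion at the saddle point has a single imaginary frequency of 1554i cm-1.

How close have the two carbons come? The computed structure places C7-C9 at 2.11 Å at the transition state, beside C7-C9 at 1.49 Å in the product. The blind forecast of 2.10 Å for C7-C9 at the transition state is 0.01 Å shorter than the calculated value and counts as a hit.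

How far has each bond come in bond order? For the two bonds to hydrogen, C7-H7 has made 48% of its change in bond order, and C6-H7 has made 46% of its change in bond order. For the ring closure, C7-C9 has made 33% of its change in bond order. Over all of them, on average the three forming and breaking bonds stand at 42% of their change in bond order. The carbon-oxygen bond on the C6 side appears as C6-O3 with a bond order of 1.02. As to where the saddle point stands between the two sides, the blind forecast that the transition state would be central holds: the saddle point is central.

What do the energies say? The step comes with a -44.8 kcal/mol reaction energy. The way back faces a reverse barrier above the product that comes to 75.4 kcal/mol. In the forward direction the calculation finds a barrier above the reactant that comes to 30.6 kcal/mol. Set against that figure, the blind forecast of 28.0 kcal/mol for the barrier lies 2.6 kcal/mol under the calculated value.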